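I have one step in front of me: `C/[CH:5]=[CH:4]/[CH:9]=[CH:8]/Cl.CN(C)C(=O)C[CH:2]=[O:7]>>CN(C)C(=O)C[C@H:2]1[C@@H:5](C)[CH:4]=[CH:9][C@@H:8](Cl)[O:7]1`. I read the groups first. C5 carries a methyl group and C8 carries a chlorine. C4 and C9 sit inside the chain and each carry one hydrogen. On the other molecule, C2 is the aldehyde carbon, double-bonded to O7, and it carries a methylene joined to the dimethylamide group.

The step drawn here, read from left to right, is a hetero-Diels-Alder reaction of a diene with a heterodienophile.

Now I commit to the bonds. C5-C2 forms. C8-O7 forms. The product has a six-membered ring made of C2, C5, C4, C9, C8 and O7. C4-C9 rises to a double bond. C5-C4 drops to a single bond, and so does C9-C8. C2-O7 drops to a single bond as well.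

At the saddle point the reacting atoms form a ring of six atoms, and the shape is endo. The calculation optimised that saddle point and the minima on both sides at B3LYP-D3(BJ)/def2-SVP. Every other level I meet is a single point on those structures.

So I have open questions. How high is the barrier? How far does its number differ from level to level? What is the reaction energy at each level?

The level is B3LYP-D3(BJ)/def2-SVP in the gas phase, the energies are given in electronic energy and a barrier is counted from the separated molecules, unless something else is named.

I start with the shifts, one at a time. In electronic energy in the gas phase, the change from B3LYP-D3(BJ)/def2-SVP to M06-2X/6-31G(d)//B3LYP-D3(BJ)/def2-SVP raises the barrier, counted from the separated molecules, by 3.5 kcal/mol. My second stop comes next. In electronic energy in the gas phase, the change from B3LYP-D3(BJ)/def2-SVP to PBE0-D3(BJ)/def2-SVP//B3LYP-D3(BJ)/def2-SVP lowers the barrier, counted from the separated molecules, by 1.4 kcal/mol. I move on to my third stop. In electronic energy in the gas phase, the change from B3LYP-D3(BJ)/def2-SVP to PBE0-D3(BJ)/def2-TZVP//B3LYP-D3(BJ)/def2-SVP raises the barrier, counted from the separated molecules, by 3.8 kcal/mol. One last stop remains. In electronic energy in the gas phase, the change from B3LYP-D3(BJ)/def2-SVP to ωB97X-D/def2-TZVP//B3LYP-D3(BJ)/def2-SVP raises the barrier, counted from the separated molecules, by 9.3 kcal/mol.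

Now I want the barriers themselves, in the same order. One set of structures, the saddle point and the minima on both sides as optimised at B3LYP-D3(BJ)/def2-SVP, gives a barrier in electronic energy above the separated molecules in the gas phase of 14.1 kcal/mol at B3LYP-D3(BJ)/def2-SVP, 17.6 kcal/mol at M06-2X/6-31G(d), 12.7 kcal/mol at PBE0-D3(BJ)/def2-SVP, 17.9 kcal/mol at PBE0-D3(BJ)/def2-TZVP and 23.4 kcal/mol at ωB97X-D/def2-TZVP.

The reaction energies remain, and I take them level by level. I begin with a reaction energy of -29.3 kcal/mol in electronic energy between the separate, relaxed molecules of the two sides at B3LYP-D3(BJ)/def2-SVP in the gas phase. Then I note a reaction energy of -34.3 kcal/mol in electronic energy between the separate, relaxed molecules of the two sides at M06-2X/6-31G(d)//B3LYP-D3(BJ)/def2-SVP in the gas phase. I write down a reaction energy of -36.4 kcal/mol in electronic energy between the separate, relaxed molecules of the two sides at PBE0-D3(BJ)/def2-SVP//B3LYP-D3(BJ)/def2-SVP in the gas phase. Beside it goes a reaction energy of -29.4 kcal/mol in electronic energy between the separate, relaxed molecules of the two sides at PBE0-D3(BJ)/def2-TZVP//B3LYP-D3(BJ)/def2-SVP in the gas phase. I end on a reaction energy of -26.0 kcal/mol in electronic energy between the separate, relaxed molecules of the two sides at ωB97X-D/def2-TZVP//B3LYP-D3(BJ)/def2-SVP in the gas phase.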